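The bonds to be made and broken can be read from the atom labels of `CC(=O)[N-:5][N+:6](C)=[CH2:3].NC(=O)[CH:1]=[CH2:9]>>CC(=O)[N:5]1[N:6](C)[CH2:3][C@H:1](C(N)=O)[CH2:9]1`. The step drawn here, read from left to right, is a 1,3-dipolar cycloaddition of an azomethine imine to an alkene. Two new bonds are needed: C3-C1 and N5-C9. No bond breaks. C3-N6 drops to a single bond, and C1-C9 drops to a single bond. The left-hand molecule, `CC(=O)[N-:5][N+:6](C)=[CH2:3]`, offers a chain of three atoms: N5, N6 and C3. N5 bears a formal negative charge and an acetyl group, whose carbonyl carbon is joined directly to N5. N6 bears a formal positive charge and a methyl group; it is linked to N5 by a single bond and to C3 by a double bond. C3 is a methylene end with two hydrogens and no other substituent. The second molecule, `NC(=O)[CH:1]=[CH2:9]`, is acrylamide, with a two-carbon alkene unit. C1 carries one hydrogen and the primary amide group, whose carbonyl carbon is joined to C1. C9 is the unsubstituted methylene end with two hydrogens. The drawn pairing therefore joins C3 to the amide-bearing C1 and N5 to the unsubstituted C9. What is new in `CC(=O)[N:5]1[N:6](C)[CH2:3][C@H:1](C(N)=O)[CH2:9]1` is a five-membered ring of N5, N6, C3, C1 and C9, with three ring atoms from the left-hand molecule and two from the alkene, and with no formal charges. N5 now bears C9 beside its acetyl group, and C1 is a ring carbon drawn with a defined configuration. The transition state of this step has the exo shape, with acrylamide's carbonyl group s-trans to the reacting C1-C9 double bond. The geometries come from B3LYP-D3(BJ)/def2-SVP; the barriers, electronic energies in the gas phase, count from the complex of the two partners. The two molecules first bind to a complex that lies 11.3 kcal/mol below them at B3LYP-D3(BJ)/def2-SVP; from the separated molecules the saddle point stands at 0.3 kcal/mol: the barriers here count from the complex, where the climb starts. One caution: in a basis of this size each partner borrows the other's basis functions once the two are close, which lowers the complex and the transition state by a few kcal/mol against the separated molecules (basis-set superposition). +2.4 kcal/mol: by so much this step's barrier moves from B3LYP-D3(BJ)/def2-SVP, 11.6 kcal/mol, to B3LYP-D3(BJ)/def2-TZVP, 14.0 kcal/mol. In its class, 133 steps computed alike, the same change comes to +2.3 kcal/mol in the median and to between +1.6 kcal/mol and +2.9 kcal/mol in eight of ten: this step lies inside that span. For a next step of this class computed alike: add the class's median to the barrier at B3LYP-D3(BJ)/def2-SVP and allow for 0.7 kcal/mol: in eight of ten or more of these steps the sum lay that near the barrier at B3LYP-D3(BJ)/def2-TZVP. For this step too the sum came within the allowance: 13.9 kcal/mol, 0.1 kcal/mol from its barrier at B3LYP-D3(BJ)/def2-TZVP; without the median added the miss is 2.4 kcal/mol; this step is one of the 133 steps counted.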